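The cyanomethyl member: `N#CC[C:2]1=[CH:9][CH2:1][C:7](=O)[O:8][C@H:3]1c1ccccc1>>N#CC/[C:2]([CH:9]=[CH2:1])=[CH:3]\c1ccccc1.O=[C:7]=[O:8]`. The chloro member: `O=[C:7]1[CH2:1][CH:9]=[C:2](Cl)[C@H:3](c2ccccc2)[O:8]1>>O=[C:7]=[O:8].Cl/[C:2]([CH:9]=[CH2:1])=[CH:3]\c1ccccc1`.

The two reactions drawn here belong to one class: read from left to right, each is a retro-hetero-Diels-Alder loss of carbon dioxide from a 3,6-dihydro-2-pyranone to a diene.

One group separates the two reactants: on C2, the cyanomethyl member carries a cyanomethyl group, attached through its methylene carbon, and the chloro member carries a chlorine atom. The rest of the two reactants is identical. Each is a six-membered cyclic ester whose ring runs C7, O8, C3, C2, C9, C1 and back to C7. C7 is the carbonyl carbon, bonded to the ring oxygen O8 and to the methylene carbon C1. C3 is a stereocentre that bears a phenyl group and one hydrogen, and the ring double bond joins C2 and C9.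

In both members, two ring bonds break: C1-C7 and C3-O8. No bond forms between atoms that start out unbonded. The bonds that remain in the ring change their drawn order: C1-C9 rises to a double bond, C2-C3 rises to a double bond, and C9-C2 drops to a single bond. O8-C7 rises to a double bond as well. The changed group sits on C2, an atom in neither breaking bond. C2 is bonded directly to C3, which loses its bond to O8, and stands two bonds from C1, which loses its bond to C7.

Each reaction gives carbon dioxide, made up of C7, O8 and the carbonyl oxygen, and an open-chain diene. This diene has a terminal methylene at C1, the phenyl group on C3 and the changed group still on C2.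

No lower barrier is named where the two lie within 1.0 kcal/mol; either member's barrier starts from the reactant at its lowest located minimum; every barrier below is an electronic energy in the gas phase; the energies at both levels rest on the geometries optimised at B3LYP-D3(BJ)/def2-SVP. At B3LYP/def2-SVP, the cyanomethyl member has a barrier of 35.5 kcal/mol and the chloro member one of 34.3 kcal/mol; the gap is 1.2 kcal/mol, and the lower barrier is the chloro member's. For the cyanomethyl member the barrier at B3LYP-D3(BJ)/def2-SVP is 35.4 kcal/mol, for the chloro member it is 35.0 kcal/mol; with 0.4 kcal/mol between the two, the barriers are too close to call. Between B3LYP/def2-SVP and B3LYP-D3(BJ)/def2-SVP the two barriers move by -0.1 kcal/mol (the cyanomethyl member) and +0.7 kcal/mol (the chloro member); the chloro member's barrier less the cyanomethyl member's makes a gap of -1.2 kcal/mol before the change and of -0.4 kcal/mol after, a move of 0.8 kcal/mol. Taking the counted pairs of the class together, 387 pairs of 306 reactions, the same change of level moves a barrier by 0.9 kcal/mol in the median and a pair's gap by 0.4 kcal/mol, sizes without sign; eight of ten gaps move by 1.0 kcal/mol or less; 253 of the pairs have a gap that is called at B3LYP/def2-SVP: at B3LYP-D3(BJ)/def2-SVP the order is kept in 236 of these, turned round in none and too close to call in 17; this pair is among those counted. If a further pair of this class is in question, the gap at B3LYP/def2-SVP stands for the gap at B3LYP-D3(BJ)/def2-SVP, give or take 1.0 kcal/mol in eight cases of ten; a single barrier is another matter: its median move, 0.9 kcal/mol, is at least twice the gap's, 0.4 kcal/mol; these numbers are on the change of level alone, not on how true either level is. The gap of this pair moves by 0.8 kcal/mol, which lies within the 1.0 kcal/mol that covers eight cases of ten; the chloro member has the lower barrier at B3LYP/def2-SVP; at B3LYP-D3(BJ)/def2-SVP the two are too close to call.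

How often such an estimate holds was counted on some computed cases of the class; for further cases it may hold less often.

Outside that comparison, on the same geometries, the more reliable ωB97M-V/def2-TZVP gives barriers of 42.7 kcal/mol for the cyanomethyl member and 42.6 kcal/mol for the chloro member.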